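Let us begin with what the forecaster had on its board. It saw the structures, the bonds that change, the level and the medium, and it saw no number of the calculation. We draw the same thing for ourselves: `N#Cc1cccc(C[CH2:9][C:8](=O)[CH:7]=[N+:6]=[N-:1])c1>>N#Cc1cccc(C[CH2:9][CH:7]=[C:8]=O)c1.[N:6]#[N:1]`. The step drawn here, read from left to right, is a Wolff rearrangement.

Read the left side. C8 carries the carbonyl oxygen and is bonded to both C9 and C7. C7 carries a hydrogen and the diazo unit, with N6 bonded to it and N1 at the end. C9 is a methylene carbon, and its neighbour in the chain is a methylene carbon bonded to a benzene ring. That ring has a cyano group meta to the chain. On the right side C9 is bonded to C7, C8 keeps its oxygen, and N6 and N1 have left as dinitrogen. The drawing tells us that C9-C8 breaks, C7-N6 breaks, C9-C7 forms, C8-C7 rises to a double bond, and N6-N1 rises to a triple bond.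

What can be reasoned from this with no computer at hand? The forecaster judged that the cyano group was too remote to act on the reacting atoms. It reasoned that the ring would be a spectator too. The forecaster thought that a primary alkyl carbon such as C9 should migrate with moderate ease. It concluded that the barrier should be an ordinary one for a plain alkyl group on the move, and it guessed a figure on those lines. The forecaster reasoned that loss of dinitrogen would be the driving event, so C7-N6 should be well extended at the saddle point. The forecaster pictured C9 bridging C8 and C7, and it expected C9-C7 to be only partly formed. It guessed a length for each of these two bonds. The forecaster concluded that the transition state should be central. It reasoned that the bond breaking would be well along and the migration part of the way.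

Now we turn to the calculation. Energies are given in electronic energy at B3LYP-D3(BJ)/def2-TZVP//B3LYP-D3(BJ)/def2-SVP in the gas phase, unless something else is named, and a barrier is counted from the minimum at the reactant end of the path. How high is the climb? The calculation gives a 38.9 kcal/mol barrier in electronic energy above the minimum at the reactant end of the path at B3LYP-D3(BJ)/def2-TZVP//B3LYP-D3(BJ)/def2-SVP in the gas phase. The blind forecast of 30.0 kcal/mol for the barrier in electronic energy above the minimum at the reactant end of the path at B3LYP-D3(BJ)/def2-TZVP//B3LYP-D3(BJ)/def2-SVP in the gas phase lies 8.9 kcal/mol under the calculated value. For the step as a whole we get a reaction energy in electronic energy between the minima at the two ends of the path at B3LYP-D3(BJ)/def2-TZVP//B3LYP-D3(BJ)/def2-SVP in the gas phase that comes to -28.1 kcal/mol, and the path has a single stage.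

Next comes the geometry. The new bond comes with a C9-C7 distance of 1.51 Å at the product end of the path and a C9-C7 distance of 2.22 Å at the transition state. The forecast of 2.10 Å for C9-C7 is 0.12 Å shorter than the calculated value and counts as a hit. The carbon-nitrogen bond comes with a C7-N6 distance of 1.31 Å at the reactant end of the path and a C7-N6 distance of 2.14 Å at the transition state. The forecast of 2.05 Å for C7-N6 is 0.09 Å shorter than the calculated value and counts as a hit. For the third bond on our list the optimised structures have a C9-C8 distance of 1.53 Å at the reactant end of the path and a C9-C8 distance of 1.60 Å at the transition state.

How far has each bond come, then? The charges are IAO charges and the bond orders are of Wiberg's kind, in the IAO basis, at B3LYP-D3(BJ)/def2-SVP. The saddle point carries a C7-N6 bond order of 0.23 at the transition state, a C9-C7 bond order of 0.19 and a C9-C8 bond order of 0.78. Alongside these stand a C8-C7 bond order of 1.42 and an N6-N1 bond order of 2.92. On the nitrogen attached to the diazo carbon we find 0.26 e on N6 at the reactant end of the path and 0.03 e on N6 at the transition state. C7-N6 stands at 83% of its change in bond order, and C9-C7 stands at 18% of its change in bond order. C9-C8 stands at 20% of its change in bond order. On average the three forming and breaking bonds stand at 40% of their change in bond order. The blind forecast that the transition state would be central holds: the saddle point is central.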